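Begin with what the drawings alone allow. The reactant `C=C(C)[N:5](N)[O:1][CH:3]=C` carries O1 between N5 and the vinyl carbon C3; the product `C=C(C)[N+:5](N)([O-:1])[CH:3]=C` has C3 bonded to N5 directly, with a formal positive charge on N5 and a formal negative charge on O1. So N5-C3 forms and C3-O1 breaks, while O1 stays attached to N5 throughout. The three reacting atoms N5, O1 and C3 close a ring of three atoms at the transition state. Which other reactions change the same two bonds, and what binds them into one group?

What makes these reactions one class: N5-C3 forms, and C3-O1 breaks; one reactant molecule; the RGD1 data set, computed anew at B3LYP-D3(BJ)/def2-SVP. Nothing else is shared by rule. The numbers of the class are counted over the 32 reactions of this class from the RGD1 data set that we have computed anew, each with a path of our own that joins its two ends.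

Before asking about energy, a sceptic wants to know what the saddle points of that group look like. How far apart do the atoms of the two changing bonds stand there? The count over the group yields a median N5-C3 length of 1.66 Å at the transition states of the class and a median C3-O1 length of 1.76 Å. How wide is the spread on the breaking side? One marker of it is a 90th-percentile C3-O1 length of 2.04 Å.

What do such numbers say about a reaction that was kept out of the count? For the forming bond, the class card's estimate of 1.71 Å for N5-C3 at the transition state, made without this reaction, came out 0.16 Å too long. For the breaking bond, the class card's estimate of 1.80 Å for C3-O1 at the transition state, made without this reaction, came out 0.11 Å too long. The optimised saddle point of this reaction itself has N5-C3 at 1.55 Å and C3-O1 at 1.69 Å at the transition state.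

Lengths of two different bonds are awkward to set against one another, so a common scale of progress is needed. For that scale, the bond orders are of Wiberg's kind, in the IAO basis, at B3LYP-D3(BJ)/def2-SVP. Which of the two bonds has come further? On this scale, at the transition state, N5-C3 is further along than C3-O1. And where on the path does the saddle point lie? According to the calculation, the saddle point is late.

Now the energies, and here the conventions must be fixed before a number means anything: what follows is electronic energy at ωB97M-V/def2-TZVP on geometries from B3LYP-D3(BJ)/def2-SVP in the gas phase wherever nothing else is named, with each barrier counted from the minimum at the reactant end of the path. What is the anchor? It is a median barrier of the class of 52.5 kcal/mol in electronic energy above the minimum at the reactant end of the path. That figure is a median and is not this reaction's own barrier. How widely do the barriers counted spread around it? One marker of the spread is a 10th-percentile barrier of the class of 42.2 kcal/mol. The other marker is a 90th-percentile barrier of the class of 74.7 kcal/mol.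

How good was the card for the vinyl shift at hand? Here the class card's estimate of 52.6 kcal/mol for the barrier in electronic energy above the minimum at the reactant end of the path at ωB97M-V/def2-TZVP//B3LYP-D3(BJ)/def2-SVP in the gas phase, made without this reaction, came out 2.0 kcal/mol too high. How trustworthy is this way of estimating across the group counted? The test gives a mean absolute error of 7.2 kcal/mol for the card's own estimate of the barrier in electronic energy (the median of the other members), each member left out in turn.

What does the reaction itself cost, and where does it end? The product minimum is reached with a reaction energy of 20.4 kcal/mol in electronic energy between the minima at the two ends of the path at ωB97M-V/def2-TZVP//B3LYP-D3(BJ)/def2-SVP in the gas phase. The path over the three-atom ring has a 50.6 kcal/mol barrier in electronic energy above the minimum at the reactant end of the path at ωB97M-V/def2-TZVP//B3LYP-D3(BJ)/def2-SVP in the gas phase.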